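Which bonds have to be made and broken in `C[C:7]#[C:2]C.CCC[S:3][OH:9]>>CCC[S@:3](/[C:2](C)=[CH:7]/C)=[O:9]`? The step drawn here, read from left to right, is a syn addition of a sulfenic acid to an alkyne over five centres, giving the vinyl sulfoxide. C7-H9 and C2-S3 form, and O9-H9 breaks. The alkyne `C[C:7]#[C:2]C` has C2 and C7 joined by a triple bond, and each bears one methyl group. The sulfenic acid `CCC[S:3][OH:9]` has a propyl chain on S3, and S3 is singly bonded to O9, which bears H9. C7-C2 drops to a double bond in the product `C/[CH:7]=[C:2](\C)[S@:3](=[O:9])CCC`. C2 bears S3 and one methyl group; C7 bears the former H9 and the other methyl group, and H9 stands cis to S3 across that double bond. S3 is drawn as a stereocentre with the propyl chain, C2 and O9, and O9 is doubly bonded to S3. Every barrier here is an electronic energy at B3LYP-D3(BJ)/def2-SVP; every barrier is taken from the separated molecules; every structure stays as optimised in the gas phase; a solvent model changes the energy alone. From the gas phase to a conductor-like polarizable continuum model of toluene this step's barrier goes from 11.2 kcal/mol to 12.8 kcal/mol: a change of +1.6 kcal/mol. With 338 steps of this class counted, the shift of the barrier has +1.8 kcal/mol as its median and +1.4 kcal/mol to +2.1 kcal/mol as the span of eight in ten; this step is one of the counted; it lies within that span. Where a further step of this class comes in, the barrier in the conductor-like model of toluene is estimated as the one in the gas phase plus 1.8 kcal/mol; the margin that goes with the estimate is 0.4 kcal/mol, the span's greatest distance from the median; what the margin covers is the shift's spread among the counted steps, not a model's error. With this step's own numbers the rule reads 11.2 kcal/mol plus 1.8 kcal/mol, or 13.0 kcal/mol, and the calculation in the conductor-like model of toluene has 12.8 kcal/mol, a distance of 0.2 kcal/mol, inside the margin; with nothing added the gap would be 1.6 kcal/mol.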